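`COC[C:4]#[N+:6][CH2-:9].C[N:8]=[CH2:1]`

Let us begin with the groups around the reacting atoms. In the first partner, C9 is a methylene end with a formal negative charge and two hydrogens on it. It is bonded to N6, which bears the formal positive charge. N6 in turn is joined to C4 by a triple bond, and C4 carries a methoxymethyl chain, with an ether oxygen one carbon away from it. In the second partner, C1 is a methylene end with two hydrogens, joined by a double bond to N8, and N8 bears a methyl group. The only groups beyond hydrogen on these reacting atoms are the methoxymethyl chain on C4 and the methyl on N8.

Written out in full, with the labels on the atoms, the step is `COC[C:4]#[N+:6][CH2-:9].C[N:8]=[CH2:1]>>COC[C:4]1=[N:6][CH2:9][N:8](C)[CH2:1]1`.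

The step drawn here, read from left to right, is a 1,3-dipolar cycloaddition of a nitrile ylide to an imine.

Reading across the arrow, we see what the drawing asks of these atoms. Two bonds form, C4-C1 and C9-N8. C1-N8 drops to a single bond. N8 ends up with three single bonds, and C4 ends up in a double bond to N6. The drawn product holds a five-membered ring with two nitrogens in it. What stays open on the board is the place of the pass on the path, its height, and the order in which the two new bonds appear.

Two conventions go on the board now. Unless something else is named, barriers are counted from the complex of the two partners and given in electronic energy, in the gas phase, at B3LYP-D3(BJ)/def2-SVP. Bond orders are Wiberg bond orders in the IAO basis.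

We keep our eyes on two pairs of atoms, C4 with C1 and C9 with N8. 24% into the stretch of the path in which the bonds change, the electronic energy at B3LYP-D3(BJ)/def2-SVP in the gas phase stands at 8.6 kcal/mol above the complex of the two partners; C4-C1 is 2.52 Å long (bond order 0.13), C9-N8 is 2.64 Å long (0.09).

Where does the transition state lie? The transition state lies at 45% of the stretch of the path in which the bonds change.

How far have the two forming bonds come there? The two forming bonds have made 27% of their change in bond order at the transition state, on average: by that measure (under 40% early, over 60% late) it is early; where it lies on the way, in per cent of the stretch, is another measure.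

How high does it stand? The calculation gives a barrier of 11.0 kcal/mol in electronic energy above the complex of the two partners at B3LYP-D3(BJ)/def2-SVP in the gas phase. Beside that figure we set a barrier of 11.2 kcal/mol in electronic energy above the complex of the two partners at ωB97M-V/def2-TZVP//B3LYP-D3(BJ)/def2-SVP in the gas phase.

Do C4-C1 and C9-N8 change together, or one after the other? Along the path C4-C1 and C9-N8 change together. Along the path the bonds change in one stage.

Past the pass, we return to C4 with C1 and C9 with N8. 75% into the stretch of the path in which the bonds change, the electronic energy at B3LYP-D3(BJ)/def2-SVP in the gas phase stands at 6.4 kcal/mol below the complex of the two partners; C4-C1 is 1.99 Å long (bond order 0.71), C9-N8 is 1.88 Å long (0.72). The point at 75% of that stretch is not the path's end: its energy stands 46.7 kcal/mol above the minimum at the product end of the path. The calculation assigns the step as a whole a reaction energy of -53.1 kcal/mol in electronic energy between the minima at the two ends of the path at B3LYP-D3(BJ)/def2-SVP in the gas phase. B3LYP-D3(BJ)/def2-SVP puts this step's reaction energy too high: on the same geometries ωB97M-V/def2-TZVP gives -61.1 kcal/mol.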